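In `O=[C:8]=[CH:6]F.c1ccc(CC[CH:4]=[O:9])cc1>>O=[C:8]1[C@H:6](F)[C@H:4](CCc2ccccc2)[O:9]1`, the bonds C6-C4 and C8-O9 have to be made, C6-C8 drops to a single bond, and C4-O9 drops to a single bond. As drawn, from left to right, this step is a [2+2] cycloaddition of a ketene with a carbonyl compound to a beta-lactone. The ketene, `O=[C:8]=[CH:6]F`, has a chain of two carbons and an oxygen: C8 stands in the middle, double-bonded to C6 on one side and to an unlabelled terminal oxygen on the other. C6 bears one hydrogen and one fluorine atom. The carbonyl partner, `c1ccc(CC[CH:4]=[O:9])cc1`, is an aldehyde. Its carbonyl carbon C4 is double-bonded to O9 and bears one hydrogen and a chain of two methylene groups that ends at a phenyl ring. Each reactant brings two atoms to the reaction: C6 and C8 from the ketene, C4 and O9 from the aldehyde. The new C6-C4 bond links the fluorine-bearing carbon of the ketene to the aldehyde carbon, and the new C8-O9 bond links the central carbon of the ketene to the aldehyde oxygen. The terminal oxygen on C8, the fluorine atom, the methylene chain and the phenyl ring keep their bonds. The product, `O=[C:8]1[C@H:6](F)[C@H:4](CCc2ccccc2)[O:9]1`, holds a new four-membered ring of C8, C6, C4 and O9. In it C8 is a carbonyl carbon bonded to the ring oxygen O9, C6 bears fluorine and hydrogen, and C4 bears hydrogen and the phenylethyl chain. C6 and C4 are both stereocentres as drawn. Electronic energies in the gas phase, barriers from the separated molecules; both levels on geometries from B3LYP-D3(BJ)/def2-SVP. Between B3LYP/def2-SVP and B3LYP-D3(BJ)/def2-SVP this step's barrier moves by -8.6 kcal/mol: from 16.2 kcal/mol to 7.6 kcal/mol. The class's own record, 357 steps computed alike: a median move of -5.8 kcal/mol, eight of ten from -7.6 kcal/mol to -4.4 kcal/mol: this step lies under the lower end of that span. The barrier at B3LYP/def2-SVP with the class's median added came within 1.8 kcal/mol of the barrier at B3LYP-D3(BJ)/def2-SVP in eight of ten or more of these steps: allow for as much on a next step of the class. Held against this step: the sum, 10.4 kcal/mol, lies 2.8 kcal/mol from the barrier at B3LYP-D3(BJ)/def2-SVP, 7.6 kcal/mol: outside the allowance.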